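`C[Si](C)(C)[N:7]=[N+:8]=[N-:2].CC(=O)N[CH:4]=[CH2:9]`

Let us write down the bonds that have to change. N7-C4 forms, and N2-C9 forms. Those are the two new bonds, and nothing as drawn breaks outright. The partners are the silyl azide `C[Si](C)(C)[N:7]=[N+:8]=[N-:2]` and the enamide `CC(=O)N[CH:4]=[CH2:9]`, and what we draw on the right of the board is `CC(=O)N[C@H:4]1[N:7]([Si](C)(C)C)[N:8]=[N:2][CH2:9]1`.

We read the labels off slowly. In the azide, N7 is the nitrogen that carries the trimethylsilyl group, N8 is the middle nitrogen with the formal positive charge, and N2 is the terminal nitrogen with the formal negative charge. In the enamide, C4 is the alkene carbon that bears the acetamido nitrogen, and C9 is the methylene end. The silylated nitrogen meets the substituted carbon, and the terminal nitrogen meets the methylene end. In the product we count the ring atoms as N7, N8, N2, C9 and C4, so the drawn ring has five members. C4-C9 drops to a single bond. N7-N8 drops to a single bond as well. The formal charges of the azide are gone in the product as drawn, and C4 has become a stereocentre.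

Now the open questions. How many stages does the path have? Where along it does the transition state lie? How far apart are the reacting atoms there, and how high is the top of the climb?

Two conventions go on the corner of the board, and then we walk. For everything that follows, the level is B3LYP-D3(BJ)/def2-SVP in the gas phase and the energies are given in electronic energy, unless something else is named; a barrier is counted from the complex of the two partners. And for the bookkeeping of the bonds, the bond orders are of Wiberg's kind, in the IAO basis and the charges are IAO charges.

We take the number of stages as our opening question, and here the computed path tells us that along the path the bonds change in one stage.

Then we start at the reactant end and look at the two gaps that must close, the one at the silylated nitrogen and the one at the terminal nitrogen. In the calculation, at 4% of the stretch of the path in which the bonds change the electronic energy at B3LYP-D3(BJ)/def2-SVP in the gas phase is 13.2 kcal/mol above the complex of the two partners, with N7-C4 at 2.49 Å (bond order 0.06), N2-C9 at 2.55 Å (0.06).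

What do we look at next? We keep our eyes on the same two distances and their bond orders, and we ask where the energy reaches its top. As for the location, the transition state comes at 47% of the stretch of the path in which the bonds change. By the measure of the bonds themselves, judged by how far the bond changes have come, the transition state is central.

So we stop at that place and look at the ring of five reacting atoms, with both contacts still open. The optimised saddle point is the point where at 47% of the stretch of the path in which the bonds change the electronic energy at B3LYP-D3(BJ)/def2-SVP in the gas phase is 25.7 kcal/mol above the complex of the two partners, with N7-C4 at 2.14 Å (bond order 0.34), N2-C9 at 2.03 Å (0.45).

There remains the height of the climb as a single figure. Along the path we have just walked, the reaction has a 25.7 kcal/mol barrier in electronic energy above the complex of the two partners at B3LYP-D3(BJ)/def2-SVP in the gas phase. A second functional with its own basis, applied to the same geometries, yields a 28.5 kcal/mol barrier in electronic energy above the complex of the two partners at ωB97M-V/def2-TZVP//B3LYP-D3(BJ)/def2-SVP in the gas phase.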